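Which bonds change when this phenyl-substituted pyrone meets propyne, and what barrier does the step have?

Let us read the structures, beginning with the groups at the reacting atoms: `O=c1o[cH:2][cH:8][c:1](-c2ccccc2)[cH:9]1.C[C:5]#[CH:6]>>C[C:5]1=[CH:6][C@H:2]2OC(=O)[C@@H:9]1[C:1](c1ccccc1)=[CH:8]2`.

The step drawn here, read from left to right, is a Diels-Alder reaction of a 2-pyrone with an alkyne.

The pyrone is a six-membered ring of five carbons and one oxygen, and the ring oxygen is bonded to a carbonyl carbon. Four ring carbons react, the chain C2, C8, C1, C9. C2 carries a hydrogen and is bonded to the ring oxygen. C9 carries a hydrogen and is bonded to the carbonyl carbon. C8 carries a hydrogen, and C1 carries the phenyl group. Propyne offers two reacting carbons joined by a triple bond: C5 carries the methyl group and C6 carries the terminal hydrogen.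

Two bonds form. C9-C5 joins the ring carbon beside the carbonyl to the methyl-bearing alkyne carbon, and C2-C6 joins the ring carbon beside the ring oxygen to the hydrogen-bearing alkyne carbon. Within the pyrone ring, C9-C1 drops to a single bond, C8-C2 drops to a single bond, and C1-C8 rises to a double bond. In the alkyne, C5-C6 drops to a double bond.

The product holds a new six-membered carbon ring, made of C9, C5, C6, C2, C8 and C1. The ring oxygen and the carbonyl carbon form a lactone bridge across it, from C2 to C9, and these two atoms are now the bridgeheads, each bearing one hydrogen.

Gas phase, electronic energies, barriers from the separated molecules; the geometries come from B3LYP-D3(BJ)/def2-SVP.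

The barrier of this step: 19.5 kcal/mol at B3LYP-D3(BJ)/def2-SVP; 23.6 kcal/mol at ωB97M-V/def2-TZVP; the move, +4.1 kcal/mol.

Its class, 77 steps computed alike, has a median of +4.7 kcal/mol for that change, with eight of ten from +4.0 kcal/mol to +8.1 kcal/mol: this step lies inside that span.

For a next step of this class computed alike: add the class's median to the barrier at B3LYP-D3(BJ)/def2-SVP and allow for 3.4 kcal/mol: in eight of ten or more of these steps the sum lay that near the barrier at ωB97M-V/def2-TZVP.

For this step too the sum came within the allowance: 24.2 kcal/mol, 0.6 kcal/mol from its barrier at ωB97M-V/def2-TZVP; with nothing added the two barriers lie 4.1 kcal/mol apart; this step is one of the 77 steps counted.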